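`[CH:9]#[N+:3][NH-:5].N#CC[C:1]1=[CH:7]CCCC1`

The ring comes first. The reacting atoms form a ring of five: C9, N3, N5, C7 and C1. I write the step down as drawn: `[CH:9]#[N+:3][NH-:5].N#CC[C:1]1=[CH:7]CCCC1>>N#CC[C@@:1]12CCCC[C@@H:7]1[NH:5][N:3]=[CH:9]2`.

I take the left side molecule by molecule. In `[CH:9]#[N+:3][NH-:5]`, C9 carries one hydrogen and a triple bond to N3. N3 has the positive formal charge. N5 hangs on N3, carries one hydrogen and has the negative formal charge. In `N#CC[C:1]1=[CH:7]CCCC1`, a six-membered carbon ring holds the double bond C1-C7. C7 carries a hydrogen. C1 carries the side chain, a methylene with a cyano group on it.

The step drawn here, read from left to right, is a 1,3-dipolar cycloaddition of a nitrile imine to an alkene.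

Now the bookkeeping, atom by atom, on the right side. C9-C1 forms. N5-C7 forms. That makes two new bonds, and they close a five-membered ring. C1-C7 drops to a single bond. C9-N3 is drawn triple on the left and double on the right. The new ring shares C1 and C7 with the six-membered ring, so the drawn molecule is a fused bicycle. C1 now has four carbon neighbours: C9, C7, a ring methylene and the methylene of the side chain. C7 now holds N5. N5 keeps its hydrogen, and the formal charges are gone.

That settles the drawing. Three things stay open: where the transition state lies, how high it stands, and how far the forming bonds have come there.

I need two conventions now. The bond orders are of Wiberg's kind, in the IAO basis. Unless something else is named, an energy here is an electronic energy at B3LYP-D3(BJ)/def2-SVP in the gas phase and a barrier is counted from the complex of the two partners.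

I look at the pairs C9 with C1 and N5 with C7. At 26% of the stretch of the path in which the bonds change, the electronic energy at B3LYP-D3(BJ)/def2-SVP in the gas phase is 14.0 kcal/mol above the complex of the two partners, with C9-C1 at 2.33 Å (bond order 0.21), N5-C7 at 2.44 Å (0.19).

Where does the transition state lie? 33% of the stretch of the path in which the bonds change lies before the transition state.

How high does it stand? It carries a barrier of 14.5 kcal/mol above the complex of the two partners, in electronic energy at B3LYP-D3(BJ)/def2-SVP in the gas phase, and the calculation also gives a barrier of 16.7 kcal/mol above the complex of the two partners, in electronic energy at ωB97M-V/def2-TZVP//B3LYP-D3(BJ)/def2-SVP in the gas phase.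

How far have the forming bonds come there? The two forming bonds have made 28% of their change in bond order at the transition state, on average: by that measure (under 40% early, over 60% late) it is early; where it lies on the way, in per cent of the stretch, is another measure.

I note the form of the path. Along the path the bonds change in one stage.

Now I turn to C9-C1 and N5-C7 once more. At 75% of the stretch of the path in which the bonds change, the electronic energy at B3LYP-D3(BJ)/def2-SVP in the gas phase is 12.4 kcal/mol below the complex of the two partners, with C9-C1 at 1.73 Å (bond order 0.84), N5-C7 at 2.01 Å (0.72). At 75% of that stretch the path is not yet at its end: the energy there lies 34.9 kcal/mol above the minimum at the product end of the path. The step as a whole carries a reaction energy of -47.3 kcal/mol between the minima at the two ends of the path, in electronic energy at B3LYP-D3(BJ)/def2-SVP in the gas phase.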